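What has to happen to the bonds in `[H]/[N:2]=[CH:9]/C.C[CH2:5][C:8](O)(O)[OH:7]>>O[C:8](O)=[O:7].C[CH:9]([NH2:2])[CH2:5]C`, and how high is the barrier of this step?

Two bonds have to be made, C9-C5 and N2-H7, and two have to be broken, C5-C8 and H7-O7. What is called its class here: steps of two public data sets, computed anew, whose bonds form, break and change in order between the same elements and in the same pattern as this one's.

Take the two molecules in turn. The first, `[H]/[N:2]=[CH:9]/C`, is an imine: C9 carries one hydrogen and a methyl group and is doubly bonded to N2, and N2 carries one hydrogen of its own. The second, `C[CH2:5][C:8](O)(O)[OH:7]`, is a triol: C8 carries three hydroxyl groups and an ethyl group, and C5 is the methylene carbon of that ethyl group. O7 is the oxygen of one of the three hydroxyl groups, and H7 is the hydrogen on it. Both molecules are uncharged, and neither contains a ring as drawn.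

Now the changes. The ethyl group passes from C8 to C9: C5-C8 breaks, and the new bond C9-C5 forms. H7 passes from O7 to N2: H7-O7 breaks, and the new bond N2-H7 forms. C9-N2 drops to a single bond, and C8-O7 rises to a double bond. At the saddle point the reacting atoms N2, C9, C5, C8, O7 and H7 form a ring of six atoms.

The products are carbonic acid, `[O:7]=[C:8](O)O`, in which C8 now bears a double bond to O7, and an amine, `C[CH2:5][CH:9](C)[NH2:2]`, in which C9 now bears the ethyl group and N2 bears two hydrogens.

On geometries from B3LYP-D3(BJ)/def2-SVP throughout: electronic energies in the gas phase, with barriers from the separated molecules. This step's barrier is 61.0 kcal/mol at M06-2X/def2-TZVP and 61.2 kcal/mol at ωB97M-V/def2-TZVP: it moves by +0.2 kcal/mol. Among the 130 steps of its class computed alike the median move is +0.6 kcal/mol; between -0.6 kcal/mol and +1.4 kcal/mol lie eight of ten: this step lies inside that span. For a next step of this class computed alike: add the class's median to the barrier at M06-2X/def2-TZVP and allow for 1.2 kcal/mol: in eight of ten or more of these steps the sum lay that near the barrier at ωB97M-V/def2-TZVP. For this step the sum is 61.6 kcal/mol and the barrier at ωB97M-V/def2-TZVP 61.2 kcal/mol: 0.4 kcal/mol apart, within the allowance; with nothing added the two barriers lie 0.2 kcal/mol apart; this step is itself among the 130 steps counted.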